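`CO/[CH:2]=[CH:1]/[CH:9]=[CH2:8].N#C[C:7](C#N)=[CH2:3]`

What does swapping the methoxy group on C2 for a nitro group do to the barrier of this ring closure?

Start with the drawings, before any energy. The methoxy member is `CO/[CH:2]=[CH:1]/[CH:9]=[CH2:8].N#C[C:7](C#N)=[CH2:3]>>CO[C@@H:2]1[CH:1]=[CH:9][CH2:8][CH2:3][C:7]1(C#N)C#N`, and the nitro member is `O=[N+]([O-])/[CH:2]=[CH:1]/[CH:9]=[CH2:8].N#C[C:7](C#N)=[CH2:3]>>N#C[C:7]1(C#N)[C@@H:2]([N+](=O)[O-])[CH:1]=[CH:9][CH2:8][CH2:3]1`. In both, C2 is the end of the diene that carries the group, and C8 at the other end is a bare methylene. The partner alkene has two cyano groups on C7 and a bare methylene at C3. Two bonds form, C2-C7 and C8-C3, and a ring of six atoms closes through C2, C1, C9, C8, C3 and C7. C9-C1 rises to a double bond, while C2-C1, C9-C8 and C7-C3 drop to single bonds. The change thus sits directly on an atom that gains a bond.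

From these structures alone, what would one say? The forecaster reasoned that the two cyano groups would make the alkene draw electrons from the diene. It reasoned, mistakenly, that the methoxy group would push density onto C2 and help its attack on C7, whereas this donor makes the far end of the diene, C8, the nucleophilic one. It reasoned that the nitro group would pull density out of the diene and leave two mismatched acceptors. The forecaster expected the methoxy member to have the lower barrier and guessed a figure for the gap.

Unless something else is named, barriers are counted from the separated molecules and given in electronic energy, in the gas phase, at ωB97M-V/def2-TZVP//B3LYP-D3(BJ)/def2-SVP. The blind forecast that the methoxy member would have the lower barrier holds: the barrier in electronic energy above the separated molecules at ωB97M-V/def2-TZVP//B3LYP-D3(BJ)/def2-SVP in the gas phase for the nitro member, 19.2 kcal/mol, is higher than that for the methoxy member, 7.5 kcal/mol. On the size of the gap, the blind forecast of 10.0 kcal/mol for the gap by which the methoxy member would lie below the other, both barriers taken in electronic energy above the separated molecules at ωB97M-V/def2-TZVP//B3LYP-D3(BJ)/def2-SVP in the gas phase, came out 1.7 kcal/mol too small, which counts as a hit. Between the two members, the calculation finds that the barrier in electronic energy above the separated molecules at ωB97M-V/def2-TZVP//B3LYP-D3(BJ)/def2-SVP in the gas phase of the nitro member lies 11.7 kcal/mol above that of the methoxy member. In the calculation, the barrier in electronic energy above the separated molecules at B3LYP-D3(BJ)/def2-SVP in the gas phase for the nitro member, 11.5 kcal/mol, is higher than that for the methoxy member, 0.0 kcal/mol.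

Now turn to each transition state, one bond at a time. Charges are IAO charges and bond orders are Wiberg bond orders in the IAO basis, at B3LYP-D3(BJ)/def2-SVP. Ask about C2-C7, the bond that forms at the atom bearing the group. In the optimised structures, C2-C7 at the transition state of the methoxy member, 2.86 Å, is longer than that bond at the transition state of the nitro member, 2.68 Å. The other new bond, C8-C3, closes at the opposite end of the diene. Here C8-C3 at the transition state of the methoxy member, 2.04 Å, is longer than that bond at the transition state of the nitro member, 2.00 Å. Within the methoxy member, C8-C3 is further along than C2-C7 at the transition state of the methoxy member. Within the nitro member, C8-C3 is further along than C2-C7 at the transition state of the nitro member. The transition state is early in both members.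

Then the charges at the two ends of C2-C7. The charge on C2 at the transition state of the methoxy member, 0.14 e, is more positive than that at the transition state of the nitro member, -0.07 e. On the alkene side of that bond, the charge on C7 at the transition state of the nitro member, -0.08 e, is more positive than that at the transition state of the methoxy member, -0.16 e. Moving to the methylene end of the alkene, the charge on C3 at the transition state of the methoxy member, -0.20 e, and that at the transition state of the nitro member, -0.22 e, are about the same.

Where does the step end? Computed from reactants to product, the reaction energy in electronic energy between the separate, relaxed molecules of the two sides at ωB97M-V/def2-TZVP//B3LYP-D3(BJ)/def2-SVP in the gas phase for the methoxy member, -41.9 kcal/mol, and that for the nitro member, -41.5 kcal/mol, are about the same.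

One atom remains, C8, the methylene end of the diene. There the charge on C8 at the transition state of the methoxy member, -0.27 e, is more negative than that at the transition state of the nitro member, -0.23 e. Does the charge on C8 go along with the barrier here?

In this pair the lower barrier in electronic energy above the separated molecules at ωB97M-V/def2-TZVP//B3LYP-D3(BJ)/def2-SVP in the gas phase goes with the more negative charge on C8 at the transition state.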